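`Br[c:5]1[n:2][n:1][cH:6][n:4][n:7]1.CO[C:8]#[CH:3]>>CO[C:8]1=[CH:3][C@@H:6]2[N:1]=[N:2][C@@:5]1(Br)[N:7]=[N:4]2`

`c1ccc(-[c:5]2[n:2][n:1][cH:6][n:4][n:7]2)nc1.CO[C:8]#[CH:3]>>CO[C:8]1=[CH:3][C@H:6]2[N:1]=[N:2][C@:5]1(c1ccccn1)[N:7]=[N:4]2`

The two reactions drawn here belong to one class: read from left to right, each is a Diels-Alder reaction of an azine with an alkyne.

The one change between the two structures is the group on C5: a bromine atom in the bromo member, and in the 2-pyridyl member a 2-pyridyl ring, attached through the ring carbon next to the pyridine nitrogen. Everything else is the same. Each azine is a tetrazine, a six-membered ring of four nitrogens and two carbons. Going round it one meets C5, N2, N1, C6, N4 and N7; C5 and C6 stand opposite each other, and C6 carries a hydrogen. The partner in both reactions is methoxyacetylene: C8 bears the methoxy group and C3 bears the terminal hydrogen. Two bonds form, C5-C8 and C6-C3, and no bond breaks. C8-C3 goes from a triple bond to a double bond. In the ring, C5-N2, C5-N7, N1-C6 and N4-C6 each drop to a single bond, while N2-N1 and N7-N4 each rise to a double bond. The changed group sits directly on a reacting atom, C5, the carbon that takes the new bond to C8. The products are bicyclic: C5 and C6 are bridgeheads, linked by three two-atom bridges, C8-C3, N2-N1 and N7-N4. All four nitrogens remain in each product, and the methoxy group stands on the alkene carbon C8, bonded to the bridgehead that carries the bromine or the 2-pyridyl ring.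

The geometries come from B3LYP-D3(BJ)/def2-SVP for both kinds of energy, the harmonic frequencies from the same level; the level and the medium stay the same throughout: B3LYP-D3(BJ)/def2-SVP, in the gas phase; for either member a barrier is the height above the separated molecules; a gap is called only where it is larger than 1.0 kcal/mol; a free energy here means 298.15 K and an ideal gas at 1 atm for every molecule; two freely moving molecules have become one body at the saddle point, which trades translation and rotation for vibration, and the free energy counts this trade where the electronic energy does not.

In electronic energy one finds a barrier of 9.7 kcal/mol for the bromo member and of 7.6 kcal/mol for the 2-pyridyl member: the two lie 2.1 kcal/mol apart, and the 2-pyridyl member has the lower barrier.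

The bromo member comes to a barrier of 23.4 kcal/mol in free energy, the 2-pyridyl member to one of 21.9 kcal/mol; the 2-pyridyl member's is the lower by 1.5 kcal/mol.

With the change of the kind of energy the bromo member's barrier moves by +13.7 kcal/mol and the 2-pyridyl member's by +14.3 kcal/mol: the gap (the 2-pyridyl member's barrier less the bromo member's) goes from -2.1 kcal/mol to -1.5 kcal/mol and so moves by 0.6 kcal/mol.

With 150 pairs of 119 reactions of this class counted, a barrier's move has a median size of 13.5 kcal/mol, a gap's move one of 1.1 kcal/mol, and eight of ten gaps move by no more than 1.7 kcal/mol; of the 74 pairs whose gap is called in electronic energy, the order in free energy is the same in 43, the reverse in 1 and too close to call in 30; this pair is among those counted.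

Turning to a further pair of the class, take the gap in electronic energy as the estimate of the gap in free energy, usually to within 1.7 kcal/mol; against a gap's 1.1 kcal/mol, a barrier's own median move is 13.5 kcal/mol: twice as much or more; these numbers leave aside how near the harmonic treatment comes to the truth.

The gap of this pair moves by 0.6 kcal/mol, which lies within the 1.7 kcal/mol that covers eight cases of ten; the pair's order holds: the 2-pyridyl member has the lower barrier in electronic energy and in free energy.

How often such an estimate holds was counted on some computed cases of the class; for further cases it may hold less often.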